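The question is which bonds change between the named atoms in `C1CC1[CH2:5][OH:8].C/[CH:3]=[N:2]/C>>C1CC1[CH:5]=[O:8].C[CH2:3][NH:2]C`, and what each reacting atom bears on the two sides.

As drawn, from left to right, this step is an uncatalysed transfer of two hydrogens from an alcohol to an imine.

The alcohol is `[OH:8][CH2:5]C1CC1`, a primary alcohol. Its carbon skeleton contains a three-membered ring. C5 stands directly on that ring and carries O8 and two hydrogens, of which H5 is the one that moves. O8 carries H8 and is otherwise bonded to C5 alone. The imine is `C/[CH:3]=[N:2]/C`, and C3 and N2 are joined in it by a double bond. C3 carries a methyl group and one hydrogen, and N2 carries a methyl group and no hydrogen. Neither molecule has a formal charge. The two hydrogens that change partners sit on neighbouring atoms, C5 and O8, and the atoms that receive them, C3 and N2, are bonded to each other.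

Two bonds form and two break. H5-C3 forms and H5-C5 breaks, so a carbon-bound hydrogen of the alcohol becomes a carbon-bound hydrogen of the amine. H8-N2 forms and O8-H8 breaks, so the oxygen-bound hydrogen becomes a nitrogen-bound one. Two bonds change their order: C5-O8 rises to a double bond and C3-N2 drops to a single bond. No bond of the three-membered ring and no bond to either methyl group is among the changes.

New in the aldehyde `[O:8]=[CH:5]C1CC1` is the carbonyl group: C5 bears the doubly bonded O8, the ring and one hydrogen. New in the amine `C[CH2:3][NH:2]C` is the nitrogen-bound hydrogen: N2 bears the former H8, its methyl group and C3, and C3 bears its methyl group and two hydrogens, one of them the former H5.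

In this class two molecules meet at the saddle point; level, geometries and harmonic frequencies: B3LYP-D3(BJ)/def2-SVP; ideal gases, 298.15 K, 1 atm each; barriers count from the separated molecules. From electronic to Gibbs free energy a barrier adds three changes: zero-point energy, thermal enthalpy, and entropy times minus the temperature. A correction of +10.1 kcal/mol leads from 19.5 kcal/mol in electronic energy to 29.6 kcal/mol in free energy. The entropy term alone comes to +12.7 kcal/mol: at the saddle point two molecules move as one unit, and free motion has turned into vibration. 76 reactions of the class are counted: their median correction is +10.6 kcal/mol, and four of five run from +10.0 kcal/mol to +12.3 kcal/mol; here it lies inside that range. Among these reactions a correction of +10.6 kcal/mol brought the electronic barrier to the one in free energy, within a margin of 1.7 kcal/mol, in at least four cases in five. This reaction's own sum, 30.1 kcal/mol, misses the computed 29.6 kcal/mol by 0.5 kcal/mol: inside the margin. B3LYP-D3(BJ)/def2-SVP puts this step's electronic barrier too low: on the same geometries ωB97M-V/def2-TZVP gives 29.6 kcal/mol.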